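Start with what sits on the reacting atoms in `C[C:6]([O:9][C@H:5](c1ccc([N+](=O)[O-])cc1)[CH:8]=[CH2:1])=[CH2:3]>>C[C:6](=[O:9])[CH2:3][CH2:1]/[CH:8]=[CH:5]\c1ccc([N+](=O)[O-])cc1`. C5 carries a benzene ring with a nitro group across the ring from the attachment point, and it also holds O9 and C8. C6 carries a methyl group beside O9 and the methylene end C3. C1 is the methylene end on the other side of the molecule.

The step drawn here, read from left to right, is a Claisen-type [3,3]-sigmatropic rearrangement of an allyl vinyl or allyl aryl ether, sulfide or amine.

As drawn, C3-C1 forms and O9-C5 breaks. C6-O9 rises to a double bond and C5-C8 rises to a double bond. C3-C6 drops to a single bond and C8-C1 drops to a single bond. The six reacting atoms form a ring at the transition state, in a chair shape.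

The forecaster reasoned that the methyl on C6 would lower the barrier slightly by steadying partial positive charge at C6. The forecaster thought the aryl ring on C5 would lower it further by steadying radical or cationic character there. The forecaster argued that the nitro group should trim that benefit. The forecaster expected the step to run downhill by trading a carbon-oxygen sigma bond and a carbon-carbon pi bond for a carbon-oxygen pi bond and a carbon-carbon sigma bond. It expected conjugation of the ring with the new C8-C5 double bond to help that release and the cis alkene to take some of it back.

Now for numbers. Here the level is ωB97M-V/def2-TZVP//B3LYP-D3(BJ)/def2-SVP in the gas phase, energies are told in electronic energy and a barrier is measured from the reactant at its lowest located minimum, save where something else is named. The calculation finds a 32.2 kcal/mol barrier in electronic energy above the reactant at its lowest located minimum at ωB97M-V/def2-TZVP//B3LYP-D3(BJ)/def2-SVP in the gas phase. The blind forecast of 26.5 kcal/mol for the barrier in electronic energy above the reactant at its lowest located minimum at ωB97M-V/def2-TZVP//B3LYP-D3(BJ)/def2-SVP in the gas phase lies 5.7 kcal/mol under the calculated value.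

That figure is one of several for the same saddle point. With zero-point energy in the count, the saddle point carries a 31.3 kcal/mol barrier in electronic energy with zero-point energy above the reactant at its lowest located minimum at ωB97M-V/def2-TZVP//B3LYP-D3(BJ)/def2-SVP in the gas phase. At B3LYP-D3(BJ)/def2-SVP in the gas phase, electronic energy with zero-point energy in place of electronic energy moves the barrier, counted from the reactant at its lowest located minimum, by 0.9 kcal/mol: the two values count as about the same.

The enthalpy of activation is the difference in heat content between the saddle point and the reactant, with vibrational and thermal energy included. On that count the step has a 30.8 kcal/mol barrier in enthalpy above the reactant at its lowest located minimum at ωB97M-V/def2-TZVP//B3LYP-D3(BJ)/def2-SVP in the gas phase. At B3LYP-D3(BJ)/def2-SVP in the gas phase, enthalpy in place of electronic energy lowers the barrier, counted from the reactant at its lowest located minimum, by 1.4 kcal/mol.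

Free energy comes next, with a 32.7 kcal/mol barrier in free energy (harmonic, 1 atm) above the reactant at its lowest located minimum at ωB97M-V/def2-TZVP//B3LYP-D3(BJ)/def2-SVP in the gas phase. The treatment of the low modes gives a 32.1 kcal/mol barrier in free energy (low modes after Grimme, 1 atm) above the reactant at its lowest located minimum at ωB97M-V/def2-TZVP//B3LYP-D3(BJ)/def2-SVP in the gas phase. At the other standard state stand a 32.7 kcal/mol barrier in free energy (harmonic, 1 M) above the reactant at its lowest located minimum at ωB97M-V/def2-TZVP//B3LYP-D3(BJ)/def2-SVP in the gas phase and a 32.1 kcal/mol barrier in free energy (low modes after Grimme, 1 M) above the reactant at its lowest located minimum at ωB97M-V/def2-TZVP//B3LYP-D3(BJ)/def2-SVP in the gas phase.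

The starting point of the count is a choice as well. The path itself begins at a minimum of its own, and from there the climb is a 24.3 kcal/mol barrier in electronic energy above the minimum at the reactant end of the path at ωB97M-V/def2-TZVP//B3LYP-D3(BJ)/def2-SVP in the gas phase.

Where does the step lead? The step has a -21.0 kcal/mol reaction energy in electronic energy between the reactant and the product, each at its lowest located minimum at ωB97M-V/def2-TZVP//B3LYP-D3(BJ)/def2-SVP in the gas phase. The blind forecast of -20.0 kcal/mol for the reaction energy in electronic energy between the reactant and the product, each at its lowest located minimum at ωB97M-V/def2-TZVP//B3LYP-D3(BJ)/def2-SVP in the gas phase lies 1.0 kcal/mol over the calculated value and counts as a hit. The path shows a -28.2 kcal/mol reaction energy in electronic energy between the minima at the two ends of the path at ωB97M-V/def2-TZVP//B3LYP-D3(BJ)/def2-SVP in the gas phase. It also shows a -28.1 kcal/mol reaction energy in electronic energy between the minima at the two ends of the path at B3LYP-D3(BJ)/def2-SVP in the gas phase.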